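The forecaster thought first of a hydrogen walking across a short bridge. The starting material is `C=C(/N=C\N)N(C)N`, drawn with labels as `C[N:1]([C:6](/N=C\N)=[CH2:5])[NH2:9]`, and the product is `[H]/[N:9]=[N+:1](/C)[C-:6](/N=C\N)[CH3:5]`. Read off the drawings, H9 sits on the terminal amino nitrogen N9, which is bonded to the methyl-bearing N1; N1 is bonded to C6, and C6 carries the methylene carbon C5. The N9-H9 bond breaks and the C5-H9 bond forms. N9, N1, C6, C5 and H9 make up a ring of five atoms at the transition state.

The forecaster reasoned that such a small ring would force the hydrogen to bridge its two partners at an angle well away from a straight line. It reasoned that this bent bridge would cost energy on top of the cost of breaking the bond from nitrogen to hydrogen. The drawn product carries a formal positive charge on N1 and a formal negative charge on C6. The forecaster argued that separating charge without any surrounding medium would be costly, and it expected the product to sit above the starting material. The forecaster thought that the amidine group on C6 would take up some of the developing negative charge, and it judged that this would soften the cost without removing it. From these three costs the forecaster expected a large climb. The forecaster inferred that the saddle point would look like the product. It pictured the bond from N9 to the hydrogen as stretched past its normal length, and it expected the bond from C5 to the hydrogen to be already fairly short yet longer than a normal one.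

Now the geometry of the calculation. At the start, the calculation gives N9-H9 at 1.03 Å at the reactant end of the path. The saddle point shows C5-H9 at 1.36 Å and N9-H9 at 1.45 Å at the transition state. At the far end the calculation gives C5-H9 at 1.11 Å at the product end of the path. As for the course of the reaction, the path runs in one stage.

A word on terms: by bond order is meant the Wiberg bond order in the IAO basis, by charge the IAO charge, at B3LYP-D3(BJ)/def2-SVP. The saddle point carries a C5-H9 bond order of 0.54 at the transition state and an N9-H9 bond order of 0.40. Across the two bonds to H9, on average the two forming and breaking bonds stand at 57% of their change in bond order. The rest of the ring shows a C6-C5 bond order of 1.22 and an N1-N9 bond order of 1.10.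

Next the energies, with their convention: barriers are counted from the minimum at the reactant end of the path; unless something else is named they are given in electronic energy, in the gas phase, at ωB97M-V/def2-TZVP//B3LYP-D3(BJ)/def2-SVP. For the climb the calculation gives a barrier of 38.5 kcal/mol in electronic energy above the minimum at the reactant end of the path at ωB97M-V/def2-TZVP//B3LYP-D3(BJ)/def2-SVP in the gas phase. For the whole step it gives a reaction energy of 15.5 kcal/mol in electronic energy between the minima at the two ends of the path at ωB97M-V/def2-TZVP//B3LYP-D3(BJ)/def2-SVP in the gas phase.

On the height of the climb: the blind forecast of 42.0 kcal/mol for the barrier in electronic energy above the minimum at the reactant end of the path at ωB97M-V/def2-TZVP//B3LYP-D3(BJ)/def2-SVP in the gas phase came out 3.5 kcal/mol too high. On the place of the saddle point along the path: the blind forecast that the transition state would be late does not hold: the transition state is central. On the new bond to carbon: the blind forecast of 1.32 Å for C5-H9 at the transition state came out 0.04 Å too short, which counts as a hit. On the bond to nitrogen: the forecast of 1.40 Å for N9-H9 came out 0.05 Å too short, which counts as a hit.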